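`C[N-:6][N+:1]#[C:9]C(F)(F)F.Clc1ccc(C[C:5]#[CH:3])cc1`

Start with the ring of five atoms in which the bonds change, N6, N1, C9, C3 and C5, in the reaction as drawn: `C[N-:6][N+:1]#[C:9]C(F)(F)F.Clc1ccc(C[C:5]#[CH:3])cc1>>C[n:6]1[n:1][c:9](C(F)(F)F)[cH:3][c:5]1Cc1ccc(Cl)cc1`.

As drawn, from left to right, this step is a 1,3-dipolar cycloaddition of a nitrile imine to an alkyne.

What do you have on the left? One molecule is `C[N-:6][N+:1]#[C:9]C(F)(F)F`, with a chain of three atoms, N6, N1 and C9. N6 carries the formal negative charge and a methyl group, N1 carries the formal positive charge, and C9 is joined to N1 by a triple bond and bears a trifluoromethyl group. The other molecule is `[CH:3]#[C:5]Cc1ccc(Cl)cc1`, with the triple bond C3-C5 at the end of its chain. C3 is the terminal carbon and bears a hydrogen. C5 bears a methylene group, which links it to a benzene ring with a chlorine para to that methylene.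

And on the right? You have one neutral molecule, the pyrazole `Cn1nc(C(F)(F)F)cc1Cc1ccc(Cl)cc1`.

Which bonds are new? C9-C3 forms, joining the carbon with the trifluoromethyl group to the terminal carbon. N6-C5 forms as well, joining the nitrogen with the methyl group to the carbon with the methylene group.

What is gone? You lose both triple bonds as drawn: C9-N1 and C3-C5 stand on the right as ring bonds, neither of them triple. The formal charges at N6 and N1 are gone too.

The class is one in which two molecules become one; a single level serves throughout, B3LYP-D3(BJ)/def2-SVP in the gas phase, for geometries and harmonic frequencies too; both reaction energies are differences between the separate, relaxed molecules of the two sides, product side less reactant side; free energies are for ideal gases at 298.15 K, each species at 1 atm. The electronic reaction energy of this step, -118.8 kcal/mol, becomes -98.6 kcal/mol in free energy: the correction amounts to +20.2 kcal/mol. The entropy term alone comes to +15.8 kcal/mol: the product is one molecule where two moved and turned freely, and that motion is now vibration; the remaining +4.4 kcal/mol of the correction comes from zero-point energy and thermal enthalpy. Class aside, over 22,021 computed steps in which two molecules become one, none larger than 28 non-hydrogen atoms, +18.1 kcal/mol is the median correction, and from +16.1 kcal/mol to +19.7 kcal/mol lie four in five; so a step of no known class is estimated by its electronic reaction energy plus 18.1 kcal/mol, with 2.0 kcal/mol as the margin. The margin is too narrow for some kinds of joining, though, whose correction is only about 15 kcal/mol. Among 384 counted steps of this class the median correction is +20.0 kcal/mol; +18.5 kcal/mol to +21.5 kcal/mol holds four in five; the step told here stands inside that range. To estimate the reaction energy in free energy of a further step of this class, add 20.0 kcal/mol to its electronic reaction energy and allow 1.5 kcal/mol (how far that range reaches from its median); such a margin covers the correction alone and says nothing of how accurate either reaction energy is. For this step the count of molecules alone leads to -100.7 kcal/mol, the calculation to -98.6 kcal/mol: a gap of 2.1 kcal/mol, outside the count's margin of 2.0 kcal/mol. The class's rule, worked likewise: -118.8 kcal/mol plus 20.0 kcal/mol gives -98.8 kcal/mol, 0.2 kcal/mol from the computed -98.6 kcal/mol, inside the class's margin of 1.5 kcal/mol; here the class's rule comes nearer.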